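The starting material `C#[C:4][C@H:8](N)[C:6](=[O:5])[NH2:1]` is an alpha-amino amide with an alkyne on its alpha carbon. That carbon, C8, is a stereocentre carrying four different groups: a hydrogen, a free amino group, an ethynyl group attached through C4, and the carbonyl carbon C6. C6 in turn bears the carbonyl oxygen O5 and the amide nitrogen N1, which has two hydrogens. The whole change as drawn is `C#[C:4][C@H:8](N)[C:6](=[O:5])[NH2:1]>>N[CH:8]=[C:6]=[O:5].C#[C:4][NH2:1]`. In this step a carbon-nitrogen bond forms, a carbon-carbon bond breaks, a carbon-nitrogen bond breaks and a carbon-carbon single bond becomes a double bond; the steps of its class, steps that start from one molecule, taken from two public data sets and computed anew, all share this pattern of bonds between the same elements. In the steps of one class the same bonds change and the same ones share an atom; the members have at most 10 non-hydrogen atoms.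

One molecule comes apart here into two small ones. Read against the labels, the amide nitrogen N1 leaves the carbonyl carbon and is joined to the alkyne carbon: N1-C4 forms and C6-N1 breaks. The ethynyl carbon C4 parts from the stereocentre in the same step, as C8-C4 breaks, and C8-C6 rises to a double bond. At the saddle point N1, C4, C8 and C6 make up a ring of four atoms, with O5 outside it. New in `N[CH:8]=[C:6]=[O:5]`, an amino ketene, is the double bond from C8 to C6; C8 bears the amino group and one hydrogen, and it is a stereocentre no longer. New in `C#[C:4][NH2:1]`, an ynamine, is the bond from the alkyne carbon C4 to N1, which is now an amino group on the triple bond.

Both barriers count from the minimum at the reactant end of the path, at B3LYP-D3(BJ)/def2-SVP, with geometries and harmonic frequencies of that level, as an ideal gas at 298.15 K and 1 atm; in this class one molecule passes through the saddle point. The Gibbs free energy of activation is the electronic barrier plus the changes in zero-point energy and thermal enthalpy, plus the entropy term, which is minus the temperature times the change in entropy. In free energy the barrier of this step reads 87.2 kcal/mol, in electronic energy 88.4 kcal/mol: they differ by the correction, -1.2 kcal/mol. Over 387 counted steps of the class: a median correction of -1.9 kcal/mol, -3.4 kcal/mol to -0.8 kcal/mol for four in five; this step's correction lies inside that range. With 1.9 kcal/mol taken off, the electronic barrier met the barrier in free energy within 1.5 kcal/mol in at least four of five counted steps; the same serves for a further step of the class. The rule's answer for this step is 86.5 kcal/mol, the calculated barrier 87.2 kcal/mol; they part by 0.7 kcal/mol: inside the margin.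

How often such an estimate holds was counted on some computed cases of the class; for further cases it may hold less often.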